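Which bonds have to be made and broken in `N#C[C:3]1=[C:5](C#N)[C@@:7]2(c3ccccc3Cl)[CH:9]=[CH:1][C@@H:8]1[CH2:6][CH2:2]2>>N#C[c:3]1[c:5](C#N)[c:7](-c2ccccc2Cl)[cH:9][cH:1][cH:8]1.[CH2:6]=[CH2:2]`? Walk along the labels with me and you find that C7-C2 and C8-C6 break, and that no bond forms between atoms that were apart. The step drawn here, read from left to right, is a retro-Diels-Alder loss of an alkene from a bicyclooctadiene to an arene.

Now read the reactant, `N#C[C:3]1=[C:5](C#N)[C@@:7]2(c3ccccc3Cl)[CH:9]=[CH:1][C@@H:8]1[CH2:6][CH2:2]2`. What holds it together? Two bridgehead carbons, C7 and C8, are joined by three bridges of two atoms each. One bridge is C5 and C3, with a double bond between them. A second is C9 and C1, also with a double bond between them. The third is C2 and C6, a saturated pair of methylene groups, with C2 bonded to C7 and C6 bonded to C8.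

Follow C7, C5, C3, C8, C1, C9 and back to C7, and you have walked round a ring of six carbons. That ring stays whole and becomes the ring of the arene `N#Cc1cccc(-c2ccccc2Cl)c1C#N`. The third bridge leaves as ethene, `C=C`.

What happens to the bonds that stay? C6-C2 rises to a double bond. In the ring, C7-C5, C7-C9, C3-C8 and C8-C1 gain double-bond character. C5-C3 and C1-C9, the two double bonds as drawn, end as ring bonds of the arene.

And what do the reacting atoms carry? C3 and C5 each bear a cyano group, so both ends of the C5-C3 double bond are substituted. C7 bears a chlorophenyl group, with the chlorine on the ring carbon next to the one bonded to C7. C7 has no hydrogen. C8 bears one hydrogen, C9 and C1 bear one hydrogen each, and C2 and C6 bear two each.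

So you can see that the two breaking bonds start from different carbons: C7-C2 from the quaternary carbon with the aryl group, C8-C6 from a carbon with a hydrogen. In the arene, the two cyano groups and the chlorophenyl group stand on three neighbouring ring atoms, C3, C5 and C7, in that order.

How far a bond has come means the share that it has made of its change in Wiberg bond order between the path's two ends; energies are electronic, at B3LYP-D3(BJ)/def2-SVP, in the gas phase, counted from the minimum at the reactant end of the path. This step's barrier is 30.0 kcal/mol and its reaction energy -4.5 kcal/mol. The saddle point in numbers: C7-C2 2.18 Å (bond order 0.44) and C8-C6 2.05 Å (bond order 0.49). The 43 steps of its class, computed alike, have a median of 50% for how far the two breaking bonds have come at the saddle point, and eight of ten lie between 49% and 50%; here it is 51% on the mean: this step lies at the upper edge of that span, within a point of its end. Of these steps the half with a reaction energy of -10.3 kcal/mol or under has its saddle points at a median of 49%, the other half at 50%: within a point of each other: in this class the two halves do not part; this step is of the less downhill half. Three classes computed alike, in the order of their median reaction energies, each with that median and with the median of how far the bonds have come at its saddle points: 223 steps of the kind a 1,3-dipolar cycloaddition of a nitrone to an alkyne: -43.3 kcal/mol, 31%; this step's own class, 43 steps: -10.3 kcal/mol, 50%; 210 steps of the kind an electrocyclic ring opening of a cyclobutene: -9.5 kcal/mol, 45%. On a next step of this step's class allow for one point to either side of the class's median: eight of ten or more of its steps lie within that.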